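`C1[N:10]=[C:11]1[O:2][CH2:12][CH3:1]` is the starting molecule of the first reaction, and `C[C:13]1(N)[NH:6][C:4](=O)[CH2:7]1` is the starting molecule of the second reaction. The molecule of the first reaction is built on a ring of three members: a methylene carbon without a label, the nitrogen N10 and the carbon C11. N10 and C11 are joined by a double bond, and N10 carries no hydrogen. C11 bears an ethoxy group, in which the oxygen O2 is bonded to the methylene carbon C12 and C12 to the methyl carbon C1. H1 is one of the three hydrogens on C1. Seven bonds to hydrogen can be counted in the drawing: three at C1, two at C12 and two at the ring methylene group. The chain H1, C1, C12, O2, C11, N10 closes on itself at the saddle point, where the reacting atoms form a ring of six atoms. Within it H1 passes from carbon to nitrogen: C1-H1 breaks and N10-H1 forms. C12-O2 breaks too, which frees the two carbons of the ethyl group from the oxygen. C12-C1 rises to a double bond, C11-O2 rises to a double bond, and C11-N10 drops to a single bond. The products are `C1[NH:10][C:11]1=[O:2]` and `[CH2:1]=[CH2:12]`. The former keeps the three-membered ring, now with a carbonyl group at C11 and a hydrogen on N10; the latter is ethene, made of C1 and C12. New at the end are a nitrogen-hydrogen bond, a carbonyl group and a carbon-carbon double bond; gone are the ether link and the carbon-nitrogen double bond of the ring.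

The molecule of the second reaction is a lactam with a ring of four members: C13, the nitrogen N6, the carbonyl carbon C4 and the methylene carbon C7. C13 is a carbon without hydrogen; besides its two ring bonds it bears a methyl group and an amino group. N6 carries one hydrogen. Eight bonds to hydrogen can be counted: three in the methyl group, two in the amino group, one at N6 and two at C7. At the saddle point the reacting atoms form a ring of four atoms. Two opposite ring bonds are cut: C13-C7 breaks and N6-C4 breaks. Of the two ring bonds that remain, C7-C4 rises to a double bond and C13-N6 rises to a double bond. Every hydrogen remains on the atom that held it at the start, and the change is limited to the four ring bonds. The products are `[H]/[N:6]=[C:13](/C)N` and `O=[C:4]=[CH2:7]`. The former is an amidine, in which C13 holds the methyl group, the amino group and the new double bond to N6; the latter is ketene, in which C4 is doubly bonded to its oxygen and to C7.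

Side by side, the two drawings have several things in common. Each starting molecule is a ring that holds one nitrogen, each is cut at two bonds, each gives two fragments, and in each one fragment carries a new carbon-carbon double bond. They also differ in several ways. In the first reaction the ring is kept and a side chain is split off; in the second reaction the ring itself is divided. The first reaction makes a carbonyl group; the second starts with one and turns it into the cumulated end of ketene. Read off the two drawings, one or more of the bonds that form or break in the first reaction end at a hydrogen atom, in the second reaction none does; both start from one molecule and end as more than one.

Each barrier is counted from the minimum at the reactant end of the path; all stand at ωB97M-V/def2-TZVP on geometries from B3LYP-D3(BJ)/def2-SVP in the gas phase. Zero-point and thermal terms come from a frequency calculation at B3LYP-D3(BJ)/def2-SVP, at 298.15 K. The first reaction's barrier in kcal/mol: electronic energy 48.6; with zero-point energy 44.0; enthalpy 43.6; free energy (harmonic, 1 atm) 44.5; free energy (low modes after Grimme, 1 M) 44.4. The second reaction's barrier in kcal/mol: electronic energy 46.0; with zero-point energy 44.4; enthalpy 44.4; free energy (harmonic, 1 atm) 44.6; free energy (low modes after Grimme, 1 M) 44.4. A move of the standard state from 1 atm to 1 M changes neither free-energy barrier: one species goes in and one saddle point comes out in each reaction. What is left of the last step once the standard state is set aside, -0.1 in the first reaction and -0.2 kcal/mol in the second, is the low modes' treatment after Grimme.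

With the ether cleavage set beside the lactam cleavage, the calculation finds that in electronic energy the first reaction's barrier is the higher by 2.6 kcal/mol; in free energy (low modes after Grimme, 1 M) the two lie within 1.0 kcal/mol of each other: the gap has closed to within that mark. For the hydrogen shift that releases ethene and for the ring opening that releases ketene, adding zero-point energy moves the first reaction's barrier by -4.6 and the second reaction's by -1.6 kcal/mol: the first reaction's step is the lower by 3.0 kcal/mol. In the ethyl ether every bond to hydrogen ends at carbon, in the lactam three of them end at nitrogen, and above 2,500 cm-1 the first reaction has seven modes in the reactant and six at the saddle point, the second eight and eight; in both the first count equals the number of bonds to hydrogen atoms. Taking the ether and the lactam in turn, the modes above 2,500 cm-1 move the first reaction's barrier by -3.9 and the second's by +0.1 kcal/mol: the first reaction's part is the lower by 4.0 kcal/mol; all other modes together move the first's by -0.7 and the second's by -1.7 kcal/mol. Here, as in 78 of 100 pairs of this kind, the reaction with a hydrogen among the atoms whose bonds form or break has the lower zero-point step. The modes above 2,500 cm-1 are the stretches of the bonds to hydrogen; in the first reaction the hydrogen whose bond breaks has no such stretch at the saddle point, and that stretch's zero-point energy comes off the barrier. Within the family of the ether cleavage, among the 624 reactions from one molecule, where a hydrogen goes from carbon to nitrogen, the zero-point step has a median of -3.9 and its first and last tenth at -4.9 and -3.1 kcal/mol: the first reaction's, -4.6 kcal/mol, lies between these two tenths. Turning to the family of the lactam cleavage, among the 2,894 reactions from one molecule with no hydrogen among the atoms whose bonds form or break, whose changing bonds close a ring of four, the zero-point step has a median of -1.9 and its first and last tenth at -3.3 and -0.8 kcal/mol: the second reaction's, -1.6 kcal/mol, lies between these two tenths.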